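`[CH2:6]=[CH:9][CH:7]=[CH2:3].c1ccc([C:4](c2ccccc2)=[S:1])cc1`

Two phenyl groups stand on the thiocarbonyl carbon C4 of `[S:1]=[C:4](c1ccccc1)c1ccccc1`, and the sulfur atom S1 at the other end of that double bond carries no substituent. The diene `[CH2:6]=[CH:9][CH:7]=[CH2:3]` carries no substituent either: its reacting ends, C6 and C3, are methylene groups, and each inner carbon, C9 and C7, bears one hydrogen. The step as drawn, with labels on the reacting atoms, is `[CH2:6]=[CH:9][CH:7]=[CH2:3].c1ccc([C:4](c2ccccc2)=[S:1])cc1>>c1ccc([C:4]2(c3ccccc3)[CH2:6][CH:9]=[CH:7][CH2:3][S:1]2)cc1`. As drawn, from left to right, this step is a hetero-Diels-Alder reaction of a diene with a thiocarbonyl compound. The thiocarbonyl compound contributes the two atoms of one double bond, C4 and S1, and the diene contributes the four carbons of its chain, C6, C9, C7 and C3. Two bonds form: C6-C4 joins one methylene end of the diene to the carbon that bears the phenyl groups, and C3-S1 joins the other methylene end to sulfur. C4-S1 drops to a single bond. The two double bonds of the diene, C6-C9 and C7-C3, each drop to a single bond, and C9-C7, the single bond between them, rises to a double bond. What is new in the product `[CH:7]1=[CH:9][CH2:6][C:4](c2ccccc2)(c2ccccc2)[S:1][CH2:3]1` is a ring of six atoms, five carbons and one sulfur: C4 now bears the two phenyl groups, C6 and S1, and S1 now bears C4 and C3. The two barriers told here count from the separated molecules; in this class two molecules meet at the saddle point; all at B3LYP-D3(BJ)/def2-SVP in the gas phase, the geometries and harmonic frequencies too. At absolute zero the vibrations still hold energy, the zero-point energy; its change up to the saddle point corrects the electronic barrier. On this step a correction of +1.2 kcal/mol links the electronic barrier, 9.5 kcal/mol, to the barrier with zero-point energy, 10.7 kcal/mol. The median of the corrections over 148 counted steps of this class is +1.4 kcal/mol; between +0.9 kcal/mol and +1.8 kcal/mol lie four of five; the step told here lies inside that range. The class's lesson for a further step: electronic barrier plus 1.4 kcal/mol for the barrier with zero-point energy; a margin of 0.5 kcal/mol covered at least four in five counted steps. Here: 10.9 kcal/mol by the sum, 10.7 kcal/mol by the calculation: 0.2 kcal/mol apart, inside the margin.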